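The molecule as drawn is a short carbon chain with an imine at one end and an enamine with a terminal methylene at the other, joined through a methine carbon that bears a methyl group: `[H]/N=[C:6](\C)[CH:7](C)[C:8](N)=[CH2:3]>>[H]/N=[C:6](\C)[CH2:3]/[C:8](N)=[CH:7]/C`. In this step the imine carbon changes its partner: C6-C3 forms and C7-C6 breaks, and the four reacting atoms make a ring of four at the transition state.

The IAO charges on the labelled atoms, at B3LYP-D3(BJ)/def2-SVP, in e, each at the reactant end of the path, at the transition state and at the product end: C6 0.20, 0.26, 0.20; C7 -0.12, -0.23, -0.24; C8 0.12, 0.26, 0.11; C3 -0.40, -0.41, -0.26.

C8 is the carbon that carries the amino group, placed between the methine carbon and the terminal methylene; of the three places it is at the transition state that C8 is most positive: by 0.14 e against the reactant end of the path, by 0.15 e against the product end. C7 is the methine carbon with the methyl group, the atom that the imine carbon leaves, and the largest shift toward negative charge among the labelled atoms on the way to the transition state is C7's: 0.11 e.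

Bond by bond, the Wiberg order (IAO basis, at B3LYP-D3(BJ)/def2-SVP) at the reactant end of the path, the transition state, the product end: C6-C3 0.02, 0.58, 0.99; C7-C6 0.96, 0.54, 0.00; C7-C8 0.98, 1.15, 1.76; C8-C3 1.81, 1.12, 0.99.

The synchronicity at the transition state is 0.86: it is counted only over the bonds that form or break (C6-C3 and C7-C6), not over those that only change their order, and 1 would mean that all of them have gone through the same share of their change in bond order.

C6-C3 and C7-C6 make up 52% and 48% of the stretching of the two forming and breaking bonds in the transition state's imaginary mode (1207i cm-1): about even shares.

Reactant end of the path, transition state, product end: in that order, the sum of the Wiberg orders of the changing bonds that end at one atom: C8 (C7-C8 and C8-C3): 2.79, 2.27, 2.75, the transition state's the lowest of the three; C7 (C7-C6 and C7-C8): 1.94, 1.69, 1.76, the transition state's neither the lowest nor the highest of the three by as much as 0.10.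

Lowest at the transition state, by 0.10 or more against both ends, in 84, neither lowest nor highest by that much in 15, highest in 1: that is how the sum of the orders of an atom's changing bonds stands in every 100 labelled carbon and hydrogen atoms, in the steps computed for this set as this one was, that have two or more such bonds and are more positive at the transition state than at either end of the path; C8 is among the 84 with the lowest sum at the transition state.

For the passage of the imine carbon C6 from the methine carbon to the methylene carbon through the ring of four atoms, the calculation finds a barrier in electronic energy above the minimum at the reactant end of the path at ωB97M-V/def2-TZVP//B3LYP-D3(BJ)/def2-SVP in the gas phase that comes to 75.5 kcal/mol.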